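What can be read off the structures before anything else? In `FC(F)(F)[C:1]#[C:2]C(F)(F)F` the two carbons of the triple bond, C1 and C2, each carry a trifluoromethyl group. In `C[B:5](Cl)[Cl:3]` the boron B5 carries a methyl group and two chlorines, one of them Cl3. The step as drawn is `FC(F)(F)[C:1]#[C:2]C(F)(F)F.C[B:5](Cl)[Cl:3]>>C[B:5](Cl)/[C:1](C(F)(F)F)=[C:2](/C(F)(F)F)[Cl:3]`. The step drawn here, read from left to right, is a haloboration of an alkyne, boron and the halogen adding to one side over four centres.

The drawing fixes the bookkeeping: C1-B5 and C2-Cl3 form, and B5-Cl3 breaks. C1-C2 is drawn triple on the reactant side and double on the product side. How high is the barrier to these changes? A careful reader first asks what such a number stands on. The saddle point and the minima on both sides were optimised at B3LYP-D3(BJ)/def2-SVP, and every other level here is a single point on those geometries. What, then, does a change of level do to the barrier on these fixed structures? And what has to be known about the product end of the step?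

The setting, unless another is named: electronic energy, B3LYP-D3(BJ)/def2-SVP, the gas phase, with a barrier measured from the separated molecules.

Start by changing the basis set alone: from B3LYP-D3(BJ)/def2-SVP to B3LYP-D3(BJ)/6-31G(d)//B3LYP-D3(BJ)/def2-SVP the barrier, counted from the separated molecules, moves by 0.0 kcal/mol: the two values count as about the same; both barriers are in electronic energy in the gas phase. Next come two levels that share a functional of their own and differ in basis set. With B3LYP-D3(BJ)/def2-SVP as the reference, M06-2X/6-311+G(d,p)//B3LYP-D3(BJ)/def2-SVP gives a barrier, counted from the separated molecules, that is 5.0 kcal/mol higher, in electronic energy in the gas phase. With B3LYP-D3(BJ)/def2-SVP as the reference, M06-2X/def2-TZVP//B3LYP-D3(BJ)/def2-SVP gives a barrier, counted from the separated molecules, that is 6.3 kcal/mol higher, in electronic energy in the gas phase. Two further levels form another such pair. With B3LYP-D3(BJ)/def2-SVP as the reference, PBE0-D3(BJ)/def2-SVP//B3LYP-D3(BJ)/def2-SVP gives a barrier, counted from the separated molecules, that is 2.7 kcal/mol lower, in electronic energy in the gas phase. With B3LYP-D3(BJ)/def2-SVP as the reference, PBE0-D3(BJ)/def2-TZVP//B3LYP-D3(BJ)/def2-SVP gives a barrier, counted from the separated molecules, that is 1.6 kcal/mol higher, in electronic energy in the gas phase.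

Shifts alone leave open where the barrier itself stands, so the sceptic asks for the values. Level after level on the same structures (the saddle point and the minima on both sides, from B3LYP-D3(BJ)/def2-SVP), the barrier in electronic energy above the separated molecules in the gas phase reads 19.4 kcal/mol at B3LYP-D3(BJ)/def2-SVP, 19.4 kcal/mol at B3LYP-D3(BJ)/6-31G(d), 24.4 kcal/mol at M06-2X/6-311+G(d,p), 25.7 kcal/mol at M06-2X/def2-TZVP, 16.7 kcal/mol at PBE0-D3(BJ)/def2-SVP and 21.0 kcal/mol at PBE0-D3(BJ)/def2-TZVP.

Now the other end of the step, the product `CB(Cl)/C(=C(\Cl)C(F)(F)F)C(F)(F)F`: what energy separates it from the reactants at each level? The sequence opens with a reaction energy of -21.8 kcal/mol at B3LYP-D3(BJ)/def2-SVP in the gas phase, in electronic energy, between the separate, relaxed molecules of the two sides. Beside it stands a reaction energy of -22.2 kcal/mol at B3LYP-D3(BJ)/6-31G(d)//B3LYP-D3(BJ)/def2-SVP in the gas phase, in electronic energy, between the separate, relaxed molecules of the two sides. The next pair of levels brings a reaction energy of -19.4 kcal/mol at M06-2X/6-311+G(d,p)//B3LYP-D3(BJ)/def2-SVP in the gas phase, in electronic energy, between the separate, relaxed molecules of the two sides and a reaction energy of -18.0 kcal/mol at M06-2X/def2-TZVP//B3LYP-D3(BJ)/def2-SVP in the gas phase, in electronic energy, between the separate, relaxed molecules of the two sides. The closing pair brings a reaction energy of -24.7 kcal/mol at PBE0-D3(BJ)/def2-SVP//B3LYP-D3(BJ)/def2-SVP in the gas phase, in electronic energy, between the separate, relaxed molecules of the two sides and a reaction energy of -20.9 kcal/mol at PBE0-D3(BJ)/def2-TZVP//B3LYP-D3(BJ)/def2-SVP in the gas phase, in electronic energy, between the separate, relaxed molecules of the two sides.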